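`O=[C:4]([N:1]=[N+:7]=[N-:5])[C:8]1(c2cccc(Cl)c2)CC1`

C8 is the carbon to watch. It carries a phenyl ring with a chlorine meta to the point of attachment, and it is a member of a cyclopropane, so two ring methylene groups are bonded to it and no hydrogen sits on it. That ring has three carbons, and it is drawn unchanged on both sides of the arrow. The remaining bond of C8 goes to C4, the carbonyl carbon. C4 holds the carbonyl oxygen and N1, and N1 is the inner end of an azide chain that runs through N7 to N5. As drawn, N7 has the formal plus charge and N5 the formal minus charge. With the labels in place, the whole step is `O=[C:4]([N:1]=[N+:7]=[N-:5])[C:8]1(c2cccc(Cl)c2)CC1>>[N:5]#[N:7].O=[C:4]=[N:1][C:8]1(c2cccc(Cl)c2)CC1`.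

The step drawn here, read from left to right, is a Curtius rearrangement.

The left side is one molecule, an acyl azide. The right side is two: dinitrogen, `N#N`, and the isocyanate `O=C=NC1(c2cccc(Cl)c2)CC1`.

Start at C8. The C8-C4 bond breaks and the C8-N1 bond forms, so C8 changes partner: it moves from C4 to N1, taking the chlorophenyl ring and the cyclopropane with it. Nothing in those two groups is redrawn. The N1-N7 bond breaks in the same step, which cuts the azide chain between N1 and N7. That frees N7 and N5 as a molecule of their own, and N7-N5 rises to a triple bond. C4-N1 rises to a double bond. C4 keeps its double bond to the oxygen, so on the right C4 has two neighbours, each joined by a double bond.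

Neighbour check at each atom. N1 is bonded to C4 and N7 on the left, and to C4 and C8 on the right. C8 has four neighbours on both sides, with a nitrogen in place of a carbon on the right. C4 has three neighbours on the left and two on the right. The formal charges on N7 and N5 are gone on the right. Tally for the step: one bond forms, two break, and two change order.

At B3LYP-D3(BJ)/def2-SVP in the gas phase: electronic energies, counted from the minimum at the reactant end of the path; a bond's progress is the share made of its change in Wiberg bond order between the path's two ends. The step has a barrier of 37.1 kcal/mol and a reaction energy of -44.7 kcal/mol. The saddle point in numbers: C8-N1 2.17 Å (bond order 0.16), C8-C4 1.58 Å (bond order 0.76) and N1-N7 1.77 Å (bond order 0.50). On the mean the three forming and breaking bonds have come 34% of their way at the saddle point; the 165 steps of its class computed alike show a median of 35%, eight of ten between 33% and 36%: this step lies at the lower edge of that span, within a point of its end. Up to a reaction energy of -47.7 kcal/mol, their median, these steps make up the more downhill half, with saddle points at a median of 35%; the other half at 35%: within a point of each other: in this class the two halves do not part; this step is of the less downhill half. Its class beside two others computed alike, in the order of their median reaction energies; each gives that median and the median of how far the bonds have come at the saddle points: this step's class, 165 steps: -47.7 kcal/mol, 35%; a transfer of two hydrogens from formic acid to a carbonyl group, drawn as one step, 66 steps: -17.7 kcal/mol, 42%; a loss of dinitrogen from a 2,5-disubstituted tetrazole to a nitrile imine, 74 steps: +20.4 kcal/mol, 68%. Eight of ten or more of the steps of this step's class keep within 2 points of its median; allow for as much on a next step of the class. On the same geometries the more reliable ωB97M-V/def2-TZVP gives this step a barrier of 29.3 kcal/mol and a reaction energy of -52.8 kcal/mol. At ωB97M-V/def2-TZVP the median reaction energy for this step's class would be about -56 kcal/mol in place of -47.7 kcal/mol.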